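What does the step `O=[N+]([O-])c1cccc([C@:3]2(C(F)(F)F)[CH2:1][C:6](=O)[O:7]2)c1>>O=[C:6]=[CH2:1].O=[N+]([O-])c1cccc([C:3](C(F)(F)F)=[O:7])c1` do to its labelled atoms? C3 carries two groups outside the ring, a trifluoromethyl group and a phenyl ring with a nitro group meta to C3, and it is a stereocentre as drawn. C1, bonded to C3, is a methylene carbon with two hydrogens and no other substituent. C6, bonded to C1, bears the exocyclic carbonyl oxygen, and O7 joins C6 back to C3. As drawn, from left to right, this step is a [2+2] cycloreversion of a beta-lactone to a ketene and a carbonyl compound.

The reactant `O=[C:6]1[CH2:1][C@:3](c2cccc([N+](=O)[O-])c2)(C(F)(F)F)[O:7]1` is a lactone whose ring has four members, three carbons and one oxygen. The ring runs C3, C1, C6, O7 and back to C3, so C6 is the carbonyl carbon of the ester group and O7 is its ring oxygen.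

Two ring bonds break: C1-C3, between the methylene carbon and the carbon with the two groups, and O7-C6, the single bond of the ester group. The other two ring bonds stay in place, and each rises to a double bond: C1-C6 and C3-O7. No bond forms between atoms that were apart in the reactant.

One molecule becomes two, and the ring is gone. The ketene `[CH2:1]=[C:6]=O` holds C1 and C6, with a methylene end on C1 and the carbonyl oxygen still on C6. The ketone `[O:7]=[C:3](c1cccc([N+](=O)[O-])c1)C(F)(F)F` holds C3 and O7: C3 is now a carbonyl carbon, no longer a stereocentre, and it bears the trifluoromethyl group and the nitro-substituted phenyl ring.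

On geometries from B3LYP-D3(BJ)/def2-SVP throughout: electronic energies in the gas phase, with barriers from the reactant at its lowest located minimum. +4.4 kcal/mol: by so much this step's barrier moves from B3LYP-D3(BJ)/def2-SVP, 53.0 kcal/mol, to ωB97M-V/def2-TZVP, 57.4 kcal/mol. That move has a median of +5.4 kcal/mol in its class (161 steps computed alike) and runs from +3.5 kcal/mol to +7.9 kcal/mol in eight of ten: this step lies inside that span. For a next step of this class computed alike: add the class's median to the barrier at B3LYP-D3(BJ)/def2-SVP and allow for 2.5 kcal/mol: so near the sum came to the barrier at ωB97M-V/def2-TZVP in eight of ten or more of these steps. For this step too the sum came within the allowance: 58.4 kcal/mol, 1.0 kcal/mol from its barrier at ωB97M-V/def2-TZVP.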